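`CC(=O)[CH:4]=[N+:7]=[N-:2].c1ccc(CC[C:5]#[CH:8])cc1`

Look first at the one position that varies: the methylene group attached to the alkyne carbon C5. On that methylene this series tries benzyl, pentafluorophenyl, 4-fluorophenyl, 4-methylphenyl and isopropoxy.

What stays the same? Every member starts from the same diazo ketone, `CC(=O)[CH:4]=[N+:7]=[N-:2]`. Take the benzyl member as drawn: `CC(=O)[CH:4]=[N+:7]=[N-:2].c1ccc(CC[C:5]#[CH:8])cc1>>CC(=O)[C@H:4]1[N:7]=[N:2][C:5](CCc2ccccc2)=[CH:8]1`. You can read the change straight off the structures. Two bonds form, C4-C8 and N2-C5, and a ring of five atoms closes through C4, N7, N2, C5 and C8. C4-N7 drops to a single bond, and C5-C8 drops from a triple to a double bond. The same atoms react in all five members.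

Now, what differs? Compare the alkynes. Three of them have a phenyl ring joined directly to the methylene on C5: `[CH:8]#[C:5]Cc1c(F)c(F)c(F)c(F)c1F`, `[CH:8]#[C:5]Cc1ccc(F)cc1` and `[CH:8]#[C:5]Cc1ccc(C)cc1`. Those rings carry five fluorines, one fluorine or one methyl group. In the benzyl member, `[CH:8]#[C:5]CCc1ccccc1`, a second methylene stands between that first methylene and the phenyl ring. The isopropoxy member, `[CH:8]#[C:5]COC(C)C`, has an oxygen on the methylene and no ring at all. So you have three groups of drawn structures, and in each the variation begins one atom away from C5.

How high is the climb for each of them? You need one convention before any energy: unless the sentence names something else, read every energy as electronic energy at ωB97M-V/def2-TZVP on geometries from B3LYP-D3(BJ)/def2-SVP in the gas phase and every barrier as measured from the complex of the two partners. In rising order of the barrier in electronic energy above the complex of the two partners at ωB97M-V/def2-TZVP//B3LYP-D3(BJ)/def2-SVP in the gas phase: the isopropoxy member, 20.7 kcal/mol; the pentafluorophenyl member, 23.1 kcal/mol, and the 4-fluorophenyl member, 23.5 kcal/mol, and the benzyl member, 23.7 kcal/mol, and the 4-methylphenyl member, 23.9 kcal/mol, about the same. Across the series, you are looking at a range of 3.2 kcal/mol between the lowest and the highest value of the barrier in electronic energy above the complex of the two partners at ωB97M-V/def2-TZVP//B3LYP-D3(BJ)/def2-SVP in the gas phase in the series.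

Which other quantity should you put beside those barriers? Take one at a time, beginning with the energy of the whole ring closure. For the isopropoxy group, you find a reaction energy for the isopropoxy member of -46.4 kcal/mol in electronic energy between the minima at the two ends of the path at ωB97M-V/def2-TZVP//B3LYP-D3(BJ)/def2-SVP in the gas phase. Among the directly attached rings, the calculation has a reaction energy for the pentafluorophenyl member of -44.8 kcal/mol in electronic energy between the minima at the two ends of the path at ωB97M-V/def2-TZVP//B3LYP-D3(BJ)/def2-SVP in the gas phase. Beside that stands a reaction energy for the 4-fluorophenyl member of -44.3 kcal/mol in electronic energy between the minima at the two ends of the path at ωB97M-V/def2-TZVP//B3LYP-D3(BJ)/def2-SVP in the gas phase. The third ring brings a reaction energy for the 4-methylphenyl member of -43.9 kcal/mol in electronic energy between the minima at the two ends of the path at ωB97M-V/def2-TZVP//B3LYP-D3(BJ)/def2-SVP in the gas phase. For the benzyl group, you read a reaction energy for the benzyl member of -43.7 kcal/mol in electronic energy between the minima at the two ends of the path at ωB97M-V/def2-TZVP//B3LYP-D3(BJ)/def2-SVP in the gas phase.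

Next, look at the saddle point itself. One further convention comes in here: bond orders are Wiberg bond orders in the IAO basis and charges are IAO charges, at B3LYP-D3(BJ)/def2-SVP. How far along the path does the saddle point stand? In this series, the transition state is early in all five members.

What separates the reacting atoms there? You read C4-C8 at 2.19 Å and N2-C5 at 2.29 Å at the transition state of the isopropoxy member, and beside it C4-C8 at 2.19 Å and N2-C5 at 2.29 Å at the transition state of the pentafluorophenyl member. Then come C4-C8 at 2.20 Å and N2-C5 at 2.26 Å at the transition state of the 4-fluorophenyl member and C4-C8 at 2.20 Å and N2-C5 at 2.26 Å at the transition state of the 4-methylphenyl member. The benzyl group gives C4-C8 at 2.20 Å and N2-C5 at 2.27 Å at the transition state of the benzyl member.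

One last quantity: what charge sits on C8, the alkyne carbon that bears hydrogen? Here you have -0.24 e on C8 at the transition state of the isopropoxy member, and next to it -0.22 e on C8 at the transition state of the pentafluorophenyl member. The remaining three are -0.24 e on C8 at the transition state of the 4-fluorophenyl member, -0.24 e on C8 at the transition state of the 4-methylphenyl member and -0.24 e on C8 at the transition state of the benzyl member.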